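In `COC(OC)[C:7]1([C:8](=O)[N:3]=[N+:5]=[N-:6])CCCC1>>COC(OC)[C:7]1([N:3]=[C:8]=O)CCCC1.[N:5]#[N:6]`, C7-N3 has to be made, and C7-C8 and N3-N5 have to be broken. As drawn, from left to right, this step is a Curtius rearrangement.

The left side holds one molecule, the acyl azide `COC(OC)[C:7]1([C:8](=O)[N:3]=[N+:5]=[N-:6])CCCC1`. Its skeleton is a cyclopentane ring, a carbocycle of five atoms. One ring atom, C7, bears no hydrogen: beyond its two ring neighbours it carries a dimethoxymethyl group, whose central carbon has two methoxy groups and one hydrogen, and the carbonyl carbon C8. Besides C7, C8 is attached to a doubly bonded oxygen and to N3. N3 heads a chain of three nitrogens, N3, N5 and N6, drawn with one double bond between N3 and N5 and another between N5 and N6. N5 has a formal positive charge and N6 a formal negative charge.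

The right side holds two molecules. The isocyanate `COC(OC)[C:7]1([N:3]=[C:8]=O)CCCC1` has N3 as the substituent on C7, in the place of C8, and carries no formal charges. N3 has two bonding partners on each side of the step: C8 and N5 on the left, C7 and C8 on the right. C8-N3 rises to a double bond, and C8 stands at the centre of a nitrogen-carbon-oxygen unit with two double bonds, its oxygen at the end of the chain. The second product, dinitrogen `[N:5]#[N:6]`, consists of N5 and N6 joined by a triple bond, with no formal charge on either atom.

The comparison is of electronic energies in the gas phase; a reaction energy is the difference between the separate, relaxed molecules of the two sides; the geometries come from B3LYP-D3(BJ)/def2-SVP and stay the same at both levels. This step's reaction energy reads -48.9 kcal/mol at B3LYP/def2-SVP and -45.3 kcal/mol at B3LYP-D3(BJ)/def2-SVP; that is a shift of +3.6 kcal/mol. Within the class, over 224 counted steps, the shift has a median of +3.2 kcal/mol, eight of ten from +2.4 kcal/mol to +3.8 kcal/mol; this step is among those counted and lies inside that span. For a further step of this class, add 3.2 kcal/mol to the value at B3LYP/def2-SVP, and the result estimates its reaction energy at B3LYP-D3(BJ)/def2-SVP; the margin is 0.8 kcal/mol, that span's farthest reach from its median; that margin is on the change of level alone. Worked on this step, -48.9 kcal/mol plus 3.2 kcal/mol makes -45.7 kcal/mol; at B3LYP-D3(BJ)/def2-SVP the calculation gives -45.3 kcal/mol; the difference, 0.4 kcal/mol, is inside the margin. For steps of this kind the more reliable ωB97M-V/def2-TZVP puts the reaction energy about 9 kcal/mol lower than B3LYP-D3(BJ)/def2-SVP does, which would make it about -54 kcal/mol for this step.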